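Read the groups off the drawn reaction, `O[C@@H]1[C@H]([C@H](NC(=O)c2sc(cc2)CC)O[C@@H]([C@H]1O)CO)[OH:5].c1c(cc[n+:8]([C:4](C)=O)c1)N(C)C.[O-:9]C(C)=O>>s1c(C(N[C@H]2[C@H]([O:5][C:4](C)=O)[C@H]([C@@H]([C@H](O2)CO)O)O)=O)ccc1CC.C(C)(=O)[OH:9].c1c[n:8]ccc1N(C)C`. In the substrate, O5 is a hydroxyl oxygen on a six-membered ring that contains one ring oxygen. The ring carbon bearing O5 stands next to the carbon bearing the amide nitrogen, and on its other side next to a carbon with a hydroxyl group of its own. C4 is the carbonyl carbon of an acetyl group, with a methyl group beside it. It is bonded to N8, the formally positive nitrogen of a pyridine ring that carries a dimethylamino group opposite N8. O9 is an oxygen of the acetate, which bears the formal negative charge.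

Which bonds change? Comparing the two sides, O5-C4 and H5-O9 form, and C4-N8 and O5-H5 break. The drawing shows an acyl transfer from an acyl pyridinium ion to an alcohol, with a carboxylate taking the proton.

Two questions stay open. Where does H5 stand between O5 and O9 at the saddle? And how close is O5 to C4, with N8 bonded to that carbon?

Of the bonds that break, the calculation gives O5-H5 at 1.01 Å at the start of the path and C4-N8 at 1.47 Å at the path's start. The saddle point shows lengths of 1.80 Å for O5-C4 and 1.06 Å for H5-O9 and 1.57 Å for C4-N8 and 1.41 Å for O5-H5 at the saddle.

Throughout, Wiberg bond orders come from GFN2-xTB. How far has each bond changed at the transition state? Around C4, the computed structure has an O5-C4 bond order of 0.46 in the transition state beside a C4-N8 bond order of 0.76. Around H5, it has an H5-O9 bond order of 0.64 beside an O5-H5 bond order of 0.19.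

How high is the barrier, and where does the step finish? For the energies, gas-phase electronic energy is meant, counted from the path's first minimum; in that minimum the molecules lie together as one complex. OrbMol v2 (a neural network potential) provided both geometries and energies. The potential stands in for ωB97M-V with def2-TZVPD. Electronic energies were corrected by a small network taught on related steps at the potential's target DFT level. The calculation returns a barrier that comes to 14.2 kcal/mol. This step carries a -7.5 kcal/mol reaction energy, between the minima at either end, the products staying together as one complex. The barrier counts from one conformer and arrangement of the partners, and a lower one is not ruled out. The electronic energies include no zero-point energy, and a hydrogen moves in this step. A hydrogen bond that is not drawn joins a hydroxyl hydrogen that stays on its atom to an oxygen (two bonds from O9) at all three points. At the end of this path the pyridine has left the carbon; a shallow tetrahedral adduct on the way is not ruled out at the reference level.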